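`CS[C:4]([O:9][CH2:3][CH:7]=[CH2:8])=[CH2:1]`

The reactant is an allyl vinyl ether with a methylthio group on the vinyl carbon C4, which also bears O9 and a double bond to the methylene end C1; O9 is bonded to the methylene carbon C3, and C3 to C7, which has a double bond to the methylene end C8. The step as drawn: `CS[C:4]([O:9][CH2:3][CH:7]=[CH2:8])=[CH2:1]>>CS[C:4](=[O:9])[CH2:1][CH2:8][CH:7]=[CH2:3]`. The step drawn here, read from left to right, is a Claisen-type [3,3]-sigmatropic rearrangement of an allyl vinyl or allyl aryl ether, sulfide or amine. C1-C8 forms and O9-C3 breaks. C4-O9 rises to a double bond, C3-C7 rises to a double bond, C1-C4 drops to a single bond and C7-C8 drops to a single bond. At the saddle point the six atoms C1, C4, O9, C3, C7 and C8 form a ring, in a boat shape. The product is a methyl thioester with a terminal alkene: C4 is now a carbonyl carbon, C1 and C8 are methylene carbons, and C3 is the alkene's methylene end. Measured from the reactant at its lowest located minimum, the two barriers share one level, B3LYP-D3(BJ)/def2-SVP in the gas phase, which also gave geometries and harmonic frequencies; in this class one molecule passes through the saddle point. A barrier with zero-point energy is the electronic barrier plus the change in the energy that vibrations retain at absolute zero. A correction of -1.2 kcal/mol leads from this step's barrier of 22.9 kcal/mol in electronic energy to 21.7 kcal/mol with zero-point energy. Over 2,211 counted steps of the class: a median correction of -1.4 kcal/mol, -1.8 kcal/mol to -0.9 kcal/mol for four in five; this step's correction lies inside that range. The rule to carry over: electronic barrier less 1.4 kcal/mol gives the barrier with zero-point energy, within 0.5 kcal/mol for at least four in five counted steps. Tried on this step: 22.9 kcal/mol with 1.4 kcal/mol taken off comes to 21.5 kcal/mol; the calculation gives 21.7 kcal/mol: 0.2 kcal/mol off, inside the margin.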